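Take the bonds first, and read them off the reaction as drawn: `C1CC1[C:8](C1CC1)=[S+:2][O-:4].FC(F)(F)[C:5]#[CH:1]>>FC(F)(F)[C:5]1=[CH:1][O:4][S:2][C:8]1(C1CC1)C1CC1`. Two bonds form, C8-C5 and O4-C1. C8-S2 drops to a single bond. C5-C1 stands as a triple bond on the left of the arrow and as a double bond on the right. Every atom of the two starting molecules stays in the one molecule on the right.

Now look at what you start from. In `[O-:4][S+:2]=[C:8](C1CC1)C1CC1` the sulfur S2 carries a formal positive charge; it is double-bonded to C8 and single-bonded to O4, which carries a formal negative charge. C8 holds two cyclopropyl rings. The other molecule, `[CH:1]#[C:5]C(F)(F)F`, is a terminal alkyne: C1 carries a hydrogen, and C5 carries the trifluoromethyl group.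

Which end of the alkyne goes to which end of the sulfur compound? The drawing tells you. O4 is joined to C1, the carbon with the hydrogen, and C8 is joined to C5, the carbon with the trifluoromethyl group.

Now walk round `FC(F)(F)[C:5]1=[CH:1][O:4][S:2][C:8]1(C1CC1)C1CC1`: C5, C1, O4, S2, C8, and back to C5. That is a ring of five atoms. The formal charges of the left side are gone, and C8 now has four single bonds, two of them to its cyclopropyl rings.

The step drawn here, read from left to right, is a 1,3-dipolar cycloaddition of a sulfine (a thiocarbonyl oxide) to an alkyne.

What do you still have to find out? How high is the barrier? Where on the path does the transition state stand? Do the two new bonds change together or one after the other?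

Two conventions for everything that comes next. Energies are given in electronic energy at B3LYP-D3(BJ)/def2-SVP in the gas phase, unless something else is named, and a barrier is counted from the complex of the two partners. Charges are IAO charges and bond orders are Wiberg bond orders in the IAO basis.

So, where is the transition state? The transition state lies at 36% of the stretch of the path in which the bonds change. Is that early or late? Judged by how far the bond changes have come, the transition state is early.

Stop there and look at the two new bonds, C8-C5 and O4-C1. 36% into the stretch of the path in which the bonds change, the electronic energy at B3LYP-D3(BJ)/def2-SVP in the gas phase stands at 20.1 kcal/mol above the complex of the two partners; C8-C5 is 2.53 Å long (bond order 0.21), O4-C1 is 1.90 Å long (0.42). How high is this saddle point? The climb to it amounts to a barrier of 20.1 kcal/mol in electronic energy above the complex of the two partners at B3LYP-D3(BJ)/def2-SVP in the gas phase. Beside it stands a barrier of 26.1 kcal/mol in electronic energy above the complex of the two partners at ωB97M-V/def2-TZVP//B3LYP-D3(BJ)/def2-SVP in the gas phase.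

And the two new bonds, one after the other or together? Take each in turn. O4-C1 reaches half of its change at 44% of the stretch of the path in which the bonds change. C8-C5 reaches half of its change at 56% of that stretch. Does the path divide into separate stages? Along the path the bonds change in one stage.

Keep your eye on the same two bonds past the transition state, and read their lengths and bond orders again.

77% into the stretch of the path in which the bonds change, the electronic energy at B3LYP-D3(BJ)/def2-SVP in the gas phase stands at 9.2 kcal/mol below the complex of the two partners; C8-C5 is 2.06 Å long (bond order 0.73), O4-C1 is 1.40 Å long (1.03).

At 77% of that stretch the path is not yet at its end: the energy there lies 46.0 kcal/mol above the minimum at the product end of the path. For the whole step the calculation gives a reaction energy of -55.2 kcal/mol in electronic energy between the minima at the two ends of the path at B3LYP-D3(BJ)/def2-SVP in the gas phase. The def2-SVP basis is too small for the bonds of oxidised sulfur. On the same geometries the more reliable ωB97M-V/def2-TZVP gives this step a reaction energy of -48.3 kcal/mol.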